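Start with the bonds in `CN(C)C(=O)[C:3]1=[CH:1][C:9](=O)[CH2:8]1>>CN(C)C(=O)[C:3]([CH:1]=[C:9]=O)=[CH2:8]`: C9-C8, the ring bond between the carbonyl carbon and the methylene carbon, has to break, and no new bond has to form between atoms that start apart. What else changes in the drawing? C9-C1 rises to a double bond, C3-C8 rises to a double bond, and C1-C3 drops to a single bond. Count the atoms of the ring in the reactant and you arrive at four. The step drawn here, read from left to right, is an electrocyclic ring opening of a cyclobutenone to a vinylketene.

Now look at what sits on those atoms. C3 carries the dimethylamide group, C1 carries one hydrogen, C9 keeps its oxygen throughout, and C8 ends up as a methylene end on C3. That gives you some questions to carry forward. How far has C9-C8 opened at the transition state? Have the neighbouring bonds kept pace with it? Does charge gather on either end of the breaking bond? And how high is the climb?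

Take the distance. The optimised structures give you a C9-C8 distance of 1.56 Å at the reactant end of the path and a C9-C8 distance of 2.09 Å at the transition state. Next, the bonding. By bond order is meant the Wiberg bond order in the IAO basis, by charge the IAO charge, at B3LYP-D3(BJ)/def2-SVP. At the saddle point you find a C9-C8 bond order of 0.44 at the transition state, and C9-C8 has made 56% of its change in bond order. What about the bonds around it? The calculation has a C9-C1 bond order of 1.33, a C3-C8 bond order of 1.33 and a C1-C3 bond order of 1.39.

What happens to the charge on the two atoms that are parting? Read it atom by atom, and compare each atom with itself. C9 carries 0.38 e on C9 at the reactant end of the path and 0.40 e on C9 at the transition state. C8 carries -0.30 e on C8 at the reactant end of the path and -0.36 e on C8 at the transition state.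

Where, then, does this structure lie between reactant and product? The saddle point is central, and the path runs in one stage.

Now you can turn to the energies. The level is ωB97M-V/def2-TZVP//B3LYP-D3(BJ)/def2-SVP in the gas phase and the energies are given in electronic energy, unless something else is named; a barrier is counted from the reactant at its lowest located minimum. How high is the climb? The calculation gives a barrier of 28.2 kcal/mol above the reactant at its lowest located minimum, in electronic energy at ωB97M-V/def2-TZVP//B3LYP-D3(BJ)/def2-SVP in the gas phase. And where does the step end? You land at the product, `C=C(C=C=O)C(=O)N(C)C`, with a reaction energy between the reactant and the product, each at its lowest located minimum, in electronic energy at ωB97M-V/def2-TZVP//B3LYP-D3(BJ)/def2-SVP in the gas phase that comes to -2.6 kcal/mol.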